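Which bonds change in `COC(=O)[C@@H]1[C@@H]([N+](=O)[O-])[C@:3]2(C)[N:8]=[CH:6][C@H:5]1[N:4]=[N:2]2>>COC(=O)[C@@H]1[C@@H]([N+](=O)[O-])[C:3](C)=[N:8][CH:6]=[CH:5]1.[N:4]#[N:2]`? C3-N2 breaks, and N4-C5 breaks. No bond forms between atoms that were apart.

I read the left side next. C3 and C5 are the bridgeheads, and C3 carries the methyl group. Three bridges of two atoms each join them: N2 and N4, then N8 and C6, then the carbon with the nitro group and the carbon with the ester group. N2 is bonded to C3, and N4 is bonded to C5. With both bonds broken, N2 and N4 leave as dinitrogen. On the right, C3-N8 rises to a double bond. C5-C6 rises to a double bond too. C6-N8 drops to a single bond, and N2-N4 rises to a triple bond. A six-membered ring stays behind, and it holds N8 and both substituted carbons. The step drawn here, read from left to right, is a retro-Diels-Alder loss of dinitrogen from the bicyclic adduct of an azine and an alkene.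

Now the energy. I fix the structures: the saddle point and the minima on both sides were optimised at B3LYP-D3(BJ)/def2-SVP. Every other level here is a single point on those structures. How high is the saddle point above the reactant? How far apart are the numbers at the three levels? Barriers are counted from the reactant at its lowest located minimum; unless something else is named they are given in electronic energy, in the gas phase, at B3LYP-D3(BJ)/def2-SVP.

I take the other basis set to begin with. In electronic energy in the gas phase, the change from B3LYP-D3(BJ)/def2-SVP to B3LYP-D3(BJ)/6-31G(d)//B3LYP-D3(BJ)/def2-SVP moves the barrier, counted from the reactant at its lowest located minimum, by 0.0 kcal/mol, which counts as about the same. Then I turn to the other functional, which comes with its own basis set. In electronic energy in the gas phase, the change from B3LYP-D3(BJ)/def2-SVP to ωB97X-D/def2-TZVP//B3LYP-D3(BJ)/def2-SVP raises the barrier, counted from the reactant at its lowest located minimum, by 3.9 kcal/mol. With both shifts settled, I write down the barriers themselves. Keeping the structures of the saddle point and of the minima on both sides as B3LYP-D3(BJ)/def2-SVP gave them, the barrier in electronic energy above the reactant at its lowest located minimum in the gas phase is 6.1 kcal/mol at B3LYP-D3(BJ)/def2-SVP, 6.1 kcal/mol at B3LYP-D3(BJ)/6-31G(d) and 10.0 kcal/mol at ωB97X-D/def2-TZVP.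

Now the other end of the path, with dinitrogen and the six-membered ring as separate molecules. The calculation gives a reaction energy of -34.1 kcal/mol at B3LYP-D3(BJ)/def2-SVP in the gas phase, in electronic energy, between the separate, relaxed molecules of the two sides. The next single point yields a reaction energy of -31.9 kcal/mol at B3LYP-D3(BJ)/6-31G(d)//B3LYP-D3(BJ)/def2-SVP in the gas phase, in electronic energy, between the separate, relaxed molecules of the two sides. I close with a reaction energy of -37.4 kcal/mol at ωB97X-D/def2-TZVP//B3LYP-D3(BJ)/def2-SVP in the gas phase, in electronic energy, between the separate, relaxed molecules of the two sides.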